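`Fc1ccccc1[C:3]#[N+:8][S-:5].CO[C:7]#[CH:2]`

What stays the same in both reactions is the molecule `Fc1ccccc1[C:3]#[N+:8][S-:5]`, with its fluorinated ring on C3 and the chain C3, N8, S5, and the alkyne end C2, which carries a hydrogen. In both, two new bonds form, C3-C2 and S5-C7, and the alkyne and the chain close up into one ring. The product `CO[c:7]1[cH:2][c:3](-c2ccccc2F)[n:8][s:5]1` has a five-membered ring of sulfur, nitrogen and three carbons.

What differs is one group, the group on C7. C7 gains a bond in this step, and the group sits directly on it. In the methoxy member, `[CH:2]#[C:7]OC`, an oxygen is bonded to C7. In the methoxymethyl member, `[CH:2]#[C:7]COC`, a methylene stands between C7 and that oxygen.

What has to be known? Does this one change touch the barrier at all, and in which direction? Does it reach the bond being made at C7 alone, or also C3-C2 at the other end of the alkyne? Does it shift charge on the reacting atoms, and if so on which? Does it alter where the step ends? Each of these needs a number.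

A number needs a convention: unless something else is named, an energy here is an electronic energy at ωB97M-V/def2-TZVP on geometries from B3LYP-D3(BJ)/def2-SVP in the gas phase, and a barrier is counted from the separated molecules. Start with the barrier. Does the group matter to it? Going from the methoxymethyl member to the methoxy member raises the barrier in electronic energy above the separated molecules at ωB97M-V/def2-TZVP//B3LYP-D3(BJ)/def2-SVP in the gas phase by 1.8 kcal/mol, from 9.1 kcal/mol to 10.9 kcal/mol. Does the order of the two members change with the method used for the energy? The barrier in electronic energy above the separated molecules at B3LYP-D3(BJ)/def2-SVP in the gas phase for the methoxy member, 8.1 kcal/mol, is higher than that for the methoxymethyl member, 5.5 kcal/mol.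

Two barriers leave open what the structures at the top look like. Those have to be inspected one by one, and the terms need fixing: by bond order is meant the Wiberg bond order in the IAO basis, by charge the IAO charge, at B3LYP-D3(BJ)/def2-SVP. How far along the path do the two saddle points stand? The transition state is early in both members.

The group sits on C7, and the bond to look at next is S5-C7. How does it compare with C3-C2 at the other end of the alkyne? At the transition state of the methoxy member, S5-C7 and C3-C2 are about equally far along. And between the members, does either bond differ, or the charge on C3? The two members are about the same in the share of its change in bond order that C3-C2 has made, the share of its change in bond order that S5-C7 has made and the charge on C3, all at the transition state.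

Where does each step end, once the ring is closed? The reaction energy in electronic energy between the separate, relaxed molecules of the two sides at ωB97M-V/def2-TZVP//B3LYP-D3(BJ)/def2-SVP in the gas phase for the methoxy member, -93.8 kcal/mol, is lower than that for the methoxymethyl member, -88.9 kcal/mol.

That still leaves the charges on the alkyne, and the atom that bears the group is the place to begin. What sits on C7 at the transition state? The charge on C7 at the transition state of the methoxymethyl member, -0.03 e, is more negative than that at the transition state of the methoxy member, 0.16 e. And on the atom that meets C7, in the other molecule? The calculation has 0.05 e on S5 at the transition state of the methoxy member beside 0.03 e on S5 at the transition state of the methoxymethyl member. The remaining reacting atom of the alkyne is C2, the end that carries the hydrogen and bonds to C3. What charge does it hold? The charge on C2 at the transition state of the methoxymethyl member, -0.26 e, is more positive than that at the transition state of the methoxy member, -0.37 e.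

Does the charge on C2 at the transition state go along with the barrier in this pair? In this pair the lower barrier in electronic energy above the separated molecules at ωB97M-V/def2-TZVP//B3LYP-D3(BJ)/def2-SVP in the gas phase goes with the less negative charge on C2 at the transition state.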